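A: Take the bonds that have to change in `COC(=O)O[C:8]1=[CH:6][CH:4]=[CH:9][C@@H:1]1[SiH:7](C)C>>COC(=O)O[C:8]1=[CH:1][C@@H:9]([SiH:7](C)C)[CH:4]=[CH:6]1`. Si7-C1 breaks and Si7-C9 forms. The silyl group leaves C1 and ends up on C9 of the five-membered ring.

B: And the carbon-carbon bonds of the ring?

A: C1-C8 rises to a double bond and C4-C6 rises to a double bond. C9-C4 drops to a single bond and C6-C8 drops to a single bond. The oxygen substituent stays on C8 throughout.

A: The step drawn here, read from left to right, is a [1,5]-sigmatropic shift of a silyl group around a cyclopentadiene ring.

B: Where do the structures for this step come from?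

A: The saddle point and the minima on both sides were optimised at B3LYP-D3(BJ)/def2-SVP. Every other level is a single point on those structures.

B: Then two things are open. How high is the barrier at each level, and what does going from the geometry's own level to each of the others do to it?

A: Start with the shifts. Unless something else is named, an energy here is an electronic energy at B3LYP-D3(BJ)/def2-SVP in the gas phase, and a barrier is counted from the minimum at the reactant end of the path.

B: What happens at M06-2X/6-31G(d)?

A: In electronic energy in the gas phase, the change from B3LYP-D3(BJ)/def2-SVP to M06-2X/6-31G(d)//B3LYP-D3(BJ)/def2-SVP lowers the barrier, counted from the minimum at the reactant end of the path, by 1.6 kcal/mol.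

B: And at M06-2X/6-311+G(d,p)?

A: In electronic energy in the gas phase, the change from B3LYP-D3(BJ)/def2-SVP to M06-2X/6-311+G(d,p)//B3LYP-D3(BJ)/def2-SVP lowers the barrier, counted from the minimum at the reactant end of the path, by 1.2 kcal/mol.

B: And the last of the three?

A: In electronic energy in the gas phase, the change from B3LYP-D3(BJ)/def2-SVP to ωB97X-D/def2-TZVP//B3LYP-D3(BJ)/def2-SVP moves the barrier, counted from the minimum at the reactant end of the path, by 0.3 kcal/mol, which counts as about the same.

B: Now the barriers themselves, in the same order, beginning with the level of the geometry.

A: The step has a barrier of 14.4 kcal/mol in electronic energy above the minimum at the reactant end of the path at B3LYP-D3(BJ)/def2-SVP in the gas phase. Next comes a barrier of 12.8 kcal/mol in electronic energy above the minimum at the reactant end of the path at M06-2X/6-31G(d)//B3LYP-D3(BJ)/def2-SVP in the gas phase.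

B: And the two remaining single points?

A: The calculation has a barrier of 13.2 kcal/mol in electronic energy above the minimum at the reactant end of the path at M06-2X/6-311+G(d,p)//B3LYP-D3(BJ)/def2-SVP in the gas phase. The last of the set is a barrier of 14.7 kcal/mol in electronic energy above the minimum at the reactant end of the path at ωB97X-D/def2-TZVP//B3LYP-D3(BJ)/def2-SVP in the gas phase.

B: What about the two ends of the path, with the silyl group on C1 and on C9?

A: The step comes with a 0.4 kcal/mol reaction energy in electronic energy between the minima at the two ends of the path at B3LYP-D3(BJ)/def2-SVP in the gas phase. The single points give a 0.4 kcal/mol reaction energy in electronic energy between the minima at the two ends of the path at M06-2X/6-31G(d)//B3LYP-D3(BJ)/def2-SVP in the gas phase and a 0.3 kcal/mol reaction energy in electronic energy between the minima at the two ends of the path at M06-2X/6-311+G(d,p)//B3LYP-D3(BJ)/def2-SVP in the gas phase. The last of the set is a -0.1 kcal/mol reaction energy in electronic energy between the minima at the two ends of the path at ωB97X-D/def2-TZVP//B3LYP-D3(BJ)/def2-SVP in the gas phase.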